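`O[C@H]1[C@@H]2[N:7]3[C@H:5]1[CH2:3][C@H:9]23`

Two unlabelled ring carbons flank the reacting atoms as drawn: the one bearing the hydroxyl group is bonded to C5, and its neighbour, a methine carbon, is bonded to both C9 and N7. The step is this one: `O[C@H]1[C@@H]2[N:7]3[C@H:5]1[CH2:3][C@H:9]23>>O[C@@H]([C@@H]1[N:7]=[CH:9]1)[CH:5]=[CH2:3]`. By its class are meant the steps of two public data sets, computed anew, that share its pattern of bonds formed, broken and changed in order between the same elements.

The starting molecule, `O[C@H]1[C@H]2[C@H:9]3[CH2:3][C@@H:5]1[N:7]23`, is a cage amine with three rings. N7 is bonded to C5, to C9 and to the methine carbon, and it carries no hydrogen. N7, C9 and the methine carbon make up an aziridine. C3 is a methylene group between C5 and C9, and C5 and C9 each carry one hydrogen. The atoms C3, C5, N7 and C9 are joined in that order into an azetidine. The hydroxyl-bearing carbon, the methine carbon, N7 and C5 make up a second azetidine.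

In this step C9-C3 breaks and C5-N7 breaks. C3-C5 rises to a double bond, and C9-N7 rises to a double bond. Nothing is added or lost, and the product is an isomer, `[CH2:3]=[CH:5][C@@H](O)[C@H]1[CH:9]=[N:7]1`. New in it are a vinyl group, with C5 attached to the hydroxyl-bearing carbon and C3 as the methylene end, and an azirine ring, in which C9 bears one hydrogen and N7 bears only its double bond to C9 and its single bond to the methine carbon. At the saddle point the reacting atoms form a ring of four atoms.

Both barriers are electronic energies in the gas phase, counted from the minimum at the reactant end of the path, on geometries from B3LYP-D3(BJ)/def2-SVP. From M06-2X/def2-TZVP to ωB97M-V/def2-TZVP this step's barrier goes from 78.2 kcal/mol to 79.1 kcal/mol: by +0.9 kcal/mol. Its class, 85 steps computed alike, has a median of +0.6 kcal/mol for that change, with eight of ten from -0.3 kcal/mol to +1.7 kcal/mol: this step lies inside that span. Add the class's median to a barrier at M06-2X/def2-TZVP: in eight of ten or more of these steps the sum lay within 1.1 kcal/mol of the barrier at ωB97M-V/def2-TZVP; on a next step of the class allow for as much. This step's own sum, 78.8 kcal/mol, misses its barrier at ωB97M-V/def2-TZVP by 0.3 kcal/mol: within the allowance; taken as it is, the barrier at M06-2X/def2-TZVP misses that at ωB97M-V/def2-TZVP by 0.9 kcal/mol; this step is one of the 85 steps counted.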